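`C[C:3]#[N+:4][C-:1](c1c(F)c(F)c(F)c(F)c1F)/[CH:8]=[C:10](/C)[CH3:6]`

One bond has to be made and one broken: H6-C3 forms and H6-C6 breaks. The step as drawn is `C[C:3]#[N+:4][C-:1](c1c(F)c(F)c(F)c(F)c1F)/[CH:8]=[C:10](/C)[CH3:6]>>C/[CH:3]=[N:4]/[C:1](c1c(F)c(F)c(F)c(F)c1F)=[CH:8]\[C:10](C)=[CH2:6]`. The step drawn here, read from left to right, is a [1,6] shift of hydrogen from a methyl group, cis to the dipole on the far carbon of the vinyl group, to the nitrile carbon of a C-vinyl nitrile ylide, giving a 2-azatriene.

I read the left side atom by atom. C3 is the nitrile carbon and carries a methyl group. N4 links C3 to C1. N4 bears the positive formal charge, C1 the negative one. C1 also carries the pentafluorophenyl ring and C8. C8 is doubly bound to C10. C10 holds two methyl groups. C6 is the carbon of one of them, and H6 sits on C6. The chain between the two carbons runs C6, C10, C8, C1, N4, C3. Each of those atoms is joined to the next in the drawing. That settles the left side.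

Now the right side. The former H6 stands on C3, and C3 keeps its methyl group. C6 is now a methylene end on C10. C6-C10 rises to a double bond. C10-C8 drops to a single bond. C8-C1 rises to a double bond. N4-C3 drops from a triple to a double bond. The pentafluorophenyl ring stays on C1. The other methyl group stays on C10. The formal charges are gone.

I have the bonds. Now I need numbers for them. I fix the terms. The level is B3LYP-D3(BJ)/def2-SVP in the gas phase, the energies are given in electronic energy and a barrier is counted from the minimum at the reactant end of the path, unless something else is named. Bond orders are Wiberg bond orders in the IAO basis and charges are IAO charges.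

I begin the walk at H6 and its two carbons, C6 and C3. The point at 4% of the stretch of the path in which the bonds change has an electronic energy at B3LYP-D3(BJ)/def2-SVP in the gas phase of 5.1 kcal/mol above the minimum at the reactant end of the path, with 2.04 Å for H6-C3 (bond order 0.06), 1.12 Å for H6-C6 (0.89).

Where does the transition state lie? The transition state comes at 52% of the stretch of the path in which the bonds change.

How high does it stand? The climb comes out as a barrier that comes to 12.2 kcal/mol in electronic energy above the minimum at the reactant end of the path at B3LYP-D3(BJ)/def2-SVP in the gas phase. Beside it I set a barrier that comes to 15.2 kcal/mol in electronic energy above the minimum at the reactant end of the path at ωB97M-V/def2-TZVP//B3LYP-D3(BJ)/def2-SVP in the gas phase.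

How far have H6-C3 and H6-C6 changed there? The two forming and breaking bonds have made 45% of their change in bond order at the transition state, on average: by that measure (under 40% early, over 60% late) it is central; where it lies on the way, in per cent of the stretch, is another measure.

I note the shape of the path. The path runs in one stage.

Then I return to H6, C6 and C3. The point at 93% of the stretch of the path in which the bonds change has an electronic energy at B3LYP-D3(BJ)/def2-SVP in the gas phase of 1.3 kcal/mol below the minimum at the reactant end of the path, with 1.11 Å for H6-C3 (bond order 0.86), 1.99 Å for H6-C6 (0.05). The point at 93% of that stretch is not the path's end: its energy stands 13.1 kcal/mol above the minimum at the product end of the path. The calculation finds a reaction energy of -14.4 kcal/mol in electronic energy between the minima at the two ends of the path at B3LYP-D3(BJ)/def2-SVP in the gas phase. On the same geometries the more reliable ωB97M-V/def2-TZVP gives this step a reaction energy of -21.8 kcal/mol.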